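How high is the barrier of the step `C1[N:9]=[N:7]1.C[N:1](C)[C:3](=O)O>>C[N:1](C)[N:7]1C[N:9]1[C:3](=O)O`, how long are the changing bonds at its transition state, and how far along is that transition state?

The forecaster could see the structures, the bonds that change, the level and the medium, and it could see no number of the calculation. Partner A is `C[N:1](C)[C:3](=O)O`, which bears N1 and C3, and partner B is `C1[N:9]=[N:7]1`, which bears N7 and N9. In partner A, N1 carries two methyl groups and is bonded to C3, which also carries a carbonyl oxygen and a hydroxyl group. Partner B is a three-membered ring of one carbon, N7 and N9, with a double bond between N7 and N9. In the step, N9-C3 forms, N7-N1 forms, N1-C3 breaks and N9-N7 drops to a single bond. The product keeps the three-membered ring, now with N1 bonded to N7 and C3 bonded to N9.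

The forecaster pictured a transition state with a ring of the four atoms N1, C3, N9 and N7. It reasoned that an exchange of a single bond across a double bond would be orbitally disfavoured. It also reasoned that N1-C3 would be a strong bond to break and that its delocalisation with the carbonyl group would be lost on the way to the transition state. Both costs should enter the barrier. The forecaster thought that the carbonyl group would make C3 electrophilic and that the lone pair on N9 could reach toward it early. N1 was thought to be a sluggish nucleophile because of its conjugation with the carbonyl group. The forecaster expected N9-C3 to be the shorter of the two forming bonds at the transition state, and it expected N7-N1 to trail. It judged that the forming bonds and the breaking bond would all have come part of the way, so that the transition state would be central.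

The answer now goes through the calculation in three parts: the geometry, then the bond orders, then the energy. In the calculation, the path runs in one stage, and the transition state carries a single imaginary frequency of 675i cm-1.

How long are the two forming bonds? The optimised structure has N9-C3 measuring 1.85 Å at the transition state. The forecast of 1.75 Å for N9-C3 came out 0.10 Å too short, which counts as a hit. The same structure has N7-N1 measuring 1.81 Å. The forecast of 2.05 Å for N7-N1 came out 0.24 Å too long. The product end of the path supplies the reference values, N9-C3 measuring 1.41 Å at the product end of the path and N7-N1 measuring 1.45 Å. For the breaking bond the path runs from N1-C3 measuring 1.36 Å at the reactant end of the path to N1-C3 measuring 1.60 Å at the transition state.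

How far has each bond come? The charges are IAO charges and the bond orders are of Wiberg's kind, in the IAO basis, at B3LYP-D3(BJ)/def2-SVP. The transition state has an N9-C3 bond order of 0.45 at the transition state, an N7-N1 bond order of 0.62 and an N1-C3 bond order of 0.74. Within the ring of partner B there is an N9-N7 bond order of 1.20. N9-C3 has made 43% of its change in bond order, and N7-N1 has made 63% of its change in bond order. The forecast that N7-N1 would trail does not hold: it is ahead of N9-C3. N1-C3 has made 38% of its change in bond order. The three forming and breaking bonds have made 48% of their change in bond order on average, with a synchronicity of 0.84 at the transition state. The blind forecast that the transition state would be central holds: this is a central transition state.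

Which way does charge move between the two molecules? The gap from the HOMO of partner A to the LUMO of partner B at B3LYP-D3(BJ)/def2-SVP, 4.8 eV, is smaller than the gap from the HOMO of partner B to the LUMO of partner A at B3LYP-D3(BJ)/def2-SVP, 9.1 eV. Partner A has given up 0.21 e of charge at the transition state, and partner B has taken up 0.21 e of charge at the transition state.

What remains is the energy of the transition state, and the convention comes first. What follows is electronic energy at ωB97M-V/def2-TZVP on geometries from B3LYP-D3(BJ)/def2-SVP in the gas phase wherever nothing else is named, with each barrier counted from the separated molecules. The cost can be split between the two partners and the contact between them. The 35.8 kcal/mol of electronic energy to distort partner A, the 13.3 kcal/mol of electronic energy to distort partner B and the electronic interaction energy of 10.2 kcal/mol between them add up to the barrier of 59.3 kcal/mol in electronic energy above the separated molecules at B3LYP-D3(BJ)/def2-SVP in the gas phase. For the height of the step itself, the calculation arrives at a 63.4 kcal/mol barrier in electronic energy above the separated molecules at ωB97M-V/def2-TZVP//B3LYP-D3(BJ)/def2-SVP in the gas phase. The blind forecast of 52.0 kcal/mol for the barrier in electronic energy above the separated molecules at ωB97M-V/def2-TZVP//B3LYP-D3(BJ)/def2-SVP in the gas phase came out 11.4 kcal/mol too low.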